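What happens when these two molecules meet, and how high is the barrier for it?

Let us begin with the groups on the atoms that take part. One molecule is `C[N-:2][N+:3]#[C:9]c1ccc(F)cc1`. Its working part is a chain of three atoms: N2, N3 and C9. N2 carries a methyl group and a formal negative charge. N3, in the middle of the chain, carries a formal positive charge and has no substituent. C9 is tied to N3 by a triple bond and carries a para-fluorophenyl group.

The other molecule is `N#C/[CH:6]=[CH:7]\C#N`. Its double bond joins C6 and C7. Each of these two carbons bears one hydrogen and one cyano group, and the two cyano groups stand cis as drawn. C6 and C7 carry the same set of groups.

Now look at the product, `C[N:2]1[N:3]=[C:9](c2ccc(F)cc2)[C@@H:6](C#N)[C@H:7]1C#N`. Going round its ring from N2, you meet N3, C9, C6 and C7, and C7 is bonded back to N2, which makes a ring of five atoms. The methyl group stays on N2, the para-fluorophenyl group stays on C9, and C6 and C7 each keep their cyano group and their hydrogen. Every atom of both reactants appears in the product, and the product as drawn bears no formal charges.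

Comparing the two sides, two new bonds form in the same step: C9-C6 and N2-C7. C6-C7 drops to a single bond. C9-N3 is a triple bond in the reactant as drawn and a double bond in the product. At the saddle point, the reacting atoms form a ring of five atoms.

What, then, does this step cost, and how far does that figure differ from one setting of the calculation to another?

Each number in a solvent rests on single points at the gas-phase geometries, in electronic energy at B3LYP-D3(BJ)/def2-SVP, and is set against the gas phase; the barrier is counted from the complex of the two partners; up to 0.5 kcal/mol counts as about the same. For this ring closure the calculation finds a barrier of 3.4 kcal/mol in the gas phase. For acetonitrile, the conductor-like model lowers the barrier by 1.1 kcal/mol; SMD lowers it by 0.9 kcal/mol. For toluene, the conductor-like model lowers the barrier by 0.5 kcal/mol; SMD lowers it by 0.1 kcal/mol: both count as about the same as in the gas phase. Acetonitrile leaves the barrier 0.6 kcal/mol below where toluene leaves it, both in the conductor-like model. By charge is meant the IAO charge.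

The labelled atoms are N2, N3 and C9 of the three-atom chain and C6 and C7 of the double bond, and at them C9-C6 and N2-C7 form, C6-C7 drops to a single bond and C9-N3 goes from triple to double as drawn. Signs aside, the labelled atoms bear about as much charge at the transition state as at the reactant end of the path. In every 100 steps computed alike whose labelled atoms bear about as much charge, signs aside, at the transition state, acetonitrile in the conductor-like model lowers the barrier in 48, raises it in 17 and leaves it about the same in 35: this step belongs to the 48 with the lower barrier; in SMD acetonitrile lowers this step's barrier.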